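`CC(=O)O[C@:2]1(C)[CH2:7][CH:3]=[N:4]1>>CC(=O)O/[C:2](C)=[N:4]/[CH:3]=[CH2:7]`

`C[C@:2]1(c2ccc(Cl)cc2)[CH2:7][CH:3]=[N:4]1>>C/[C:2](c1ccc(Cl)cc1)=[N:4]\[CH:3]=[CH2:7]`

One class holds both reactions shown: taken from left to right as drawn, either one is a four-electron ring opening of a 1-azetine.

One swap separates the two structures: the group on C2 is acetoxy in the acetoxy member and 4-chlorophenyl in the 4-chlorophenyl member. Left-hand side, each time: a four-membered ring of C2, C7, C3 and N4, with a double bond between C3 and N4, and C2 carrying a methyl group plus the varied group. Right-hand side, each time: an open chain, with C7 as a methylene end, then C3, N4 and C2 in a row. Bond changes, told once for both members: C7-C2 breaks, so the ring is gone. C3-N4 drops to a single bond. C7-C3 rises to a double bond. N4-C2 rises to a double bond. The right-hand side joins no pair of atoms that is unjoined on the left; it has its two double bonds in new places. The varied group sits directly on C2, an atom whose bonds change, on both sides of each arrow. In the acetoxy member, C2 holds it through the ester oxygen, with the carbonyl group one atom beyond. In the 4-chlorophenyl member, C2 holds it through a carbon of the benzene ring, and the chlorine stands on the ring carbon opposite.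

At neither level is a structure relaxed again: reactants and products stand as optimised at B3LYP-D3(BJ)/def2-SVP; a reaction energy is, for both members, the difference between the reactant and the product, each at its lowest located minimum, left-hand side subtracted from right-hand side; reaction energies are ranked with their signs, the more negative being the lower, and not ranked at 1.0 kcal/mol or less apart; gas phase and electronic energy are common to the four reaction energies.

Taken at B3LYP-D3(BJ)/def2-SVP, the reaction energy is -10.4 kcal/mol in the acetoxy member's case and -12.6 kcal/mol in the 4-chlorophenyl member's; the 4-chlorophenyl member's reaction energy is the lower of the two, by 2.2 kcal/mol.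

The reaction energies at ωB97M-V/def2-TZVP are -4.7 kcal/mol (the acetoxy member) and -5.4 kcal/mol (the 4-chlorophenyl member): too close to call, the difference being 0.7 kcal/mol.

On paper, the 4-chlorophenyl member's reaction forwards and the acetoxy member's backwards add up to an exchange, whose energy is the 4-chlorophenyl member's reaction energy less the acetoxy member's.

The step from B3LYP-D3(BJ)/def2-SVP to ωB97M-V/def2-TZVP changes the reaction energy of the acetoxy member by +5.7 kcal/mol and that of the 4-chlorophenyl member by +7.2 kcal/mol; the difference between the two changes by 1.5 kcal/mol, from -2.2 kcal/mol to -0.7 kcal/mol.

For 399 pairs from 336 reactions of the class, by size, reaction energies shift by 5.2 kcal/mol in the median and differences change by 0.8 kcal/mol; eight in ten differences change by no more than 1.6 kcal/mol; a lower member is named at B3LYP-D3(BJ)/def2-SVP in 308 pairs; at ωB97M-V/def2-TZVP that member stays lower in 261, gives way in none, and the call is too close in 47; this pair is part of that count.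

On a further pair from this class, carry the difference at B3LYP-D3(BJ)/def2-SVP over unchanged; eight times out of ten the difference at ωB97M-V/def2-TZVP lies within 1.6 kcal/mol of that; the lower member stays the lower in 261 of 308 pairs that can be ranked; single reaction energies are shifted at least twice as much, 5.2 kcal/mol against 0.8 kcal/mol in the median; the 1.6 kcal/mol reflects how the differences scatter, not how accurate either level is.

In this pair the difference changes by 1.5 kcal/mol, within the rule's 1.6 kcal/mol; and a ranking is possible at B3LYP-D3(BJ)/def2-SVP (the 4-chlorophenyl member lower) but not at ωB97M-V/def2-TZVP.

How often such an estimate holds was counted on some computed cases of the class; for further cases it may hold less often.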